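A dimethylsilyl group sits on the oxygen end of the reactant and a methyl group on its nitrogen end: `C/[N:5]=[C:4](c1ccoc1)/[CH:9]=[CH:8]\[O:2][SiH:1](C)C>>C[N:5](/[C:4](c1ccoc1)=[CH:9]\[CH:8]=[O:2])[SiH:1](C)C`. The step drawn here, read from left to right, is a 1,5-shift of a silyl group from oxygen to nitrogen.

In the reactant, Si1 bears one hydrogen, two methyl groups and O2. O2 is bonded to C8, which carries one hydrogen and is joined by a double bond to C9. C9 also carries one hydrogen and is bonded to C4. C4 holds a furan ring, attached through a ring carbon that is not adjacent to the ring oxygen, and is joined by a double bond to N5. N5 bears a methyl group and has no bond to silicon. The molecule is a silyl enol ether and an imine in one open chain of five atoms, O2, C8, C9, C4 and N5, with its two double bonds separated by the single bond C4-C9. As drawn, C4 and O2 stand cis across the C9-C8 double bond, and the methyl group on N5 stands trans to C9 across the N5-C4 double bond. The furan ring and the two methyl groups on Si1 appear unchanged on both sides of the reaction. One bond forms and one breaks: N5-Si1 is the new bond, and O2-Si1 is lost. C4-C9 and C8-O2 each rise to a double bond, while N5-C4 and C9-C8 each drop to a single bond. In the product, N5 bears the methyl group, Si1 and C4, C8 is an aldehyde carbon, and N5 and C8 stand cis across the new C4-C9 double bond.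

In this class one molecule passes through the saddle point; level, geometries and harmonic frequencies: B3LYP-D3(BJ)/def2-SVP, gas phase; both barriers count from the reactant at its lowest located minimum. The energy that vibrations keep at absolute zero, the zero-point energy, differs between starting point and saddle point: that difference is added. A correction of +0.5 kcal/mol leads from 3.6 kcal/mol in electronic energy to 4.1 kcal/mol with zero-point energy. Over 46 counted reactions of the class: a median of +0.5 kcal/mol, +0.3 kcal/mol to +0.9 kcal/mol for four in five. Adding 0.5 kcal/mol to the electronic barrier of each of these reactions gave the one with zero-point energy to within 0.4 kcal/mol in at least four cases in five: the margin to keep. 3.6 kcal/mol plus 0.5 kcal/mol makes 4.1 kcal/mol; computed: 4.1 kcal/mol; the gap, 0.0 kcal/mol, lies inside the margin.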